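`C[C:8]#[N+:9][CH-:4]/[CH:1]=[C:2](/C1CCCC1)[CH3:7]`

C8-H7 has to be made and C7-H7 has to be broken in the reaction `C[C:8]#[N+:9][CH-:4]/[CH:1]=[C:2](/C1CCCC1)[CH3:7]>>C/[CH:8]=[N:9]/[CH:4]=[CH:1]\[C:2](C1CCCC1)=[CH2:7]`. As drawn, from left to right, this step is a [1,6] shift of hydrogen from a methyl group, cis to the dipole on the far carbon of the vinyl group, to the nitrile carbon of a C-vinyl nitrile ylide, giving a 2-azatriene. The reactant is an open chain with formal charges: N9 carries the positive charge and C4 the negative one. C8 is joined to N9 by a triple bond and carries a methyl group, with no hydrogen of its own. N9 is bonded to C4, which bears one hydrogen and is attached to C1. C1 also bears one hydrogen and is joined by a double bond to C2. C2 carries a cyclopentyl group and the methyl carbon C7, which holds H7 among its three hydrogens. The product has no formal charges. H7 leaves C7 and stands on C8, which bears the methyl group and the former H7 and is joined to N9 by a double bond. C7 becomes a methylene end with two hydrogens. C7-C2 rises to a double bond, C2-C1 drops to a single bond, and C1-C4 rises to a double bond. Across that new double bond, N9 and C2 stand cis as drawn. The comparison is of electronic energies in the gas phase; reaction energies are differences between the reactant and the product, each at its lowest located minimum; the two levels differ in how the energy is computed, not in the structures: the geometries are those of B3LYP-D3(BJ)/def2-SVP. For this step the calculation gives a reaction energy of -22.7 kcal/mol at B3LYP-D3(BJ)/def2-SVP and of -26.5 kcal/mol at ωB97M-V/def2-TZVP: a shift of -3.8 kcal/mol. Among the 166 steps counted for this class, shifts run from -5.5 kcal/mol to -2.6 kcal/mol in eight cases of ten, with a median of -4.0 kcal/mol; this step is among those counted and lies inside that span. On a further step of the class, take 4.0 kcal/mol off the value at B3LYP-D3(BJ)/def2-SVP, and the result estimates that step's reaction energy at ωB97M-V/def2-TZVP, with a margin of 1.5 kcal/mol, as far as that span reaches from the median; such a margin covers the move from one level to the other and says nothing of the error left at the second. On this step: -22.7 kcal/mol less 4.0 kcal/mol gives -26.7 kcal/mol, against -26.5 kcal/mol at ωB97M-V/def2-TZVP; the two values lie 0.2 kcal/mol apart, inside the margin; taken over unchanged, the value at B3LYP-D3(BJ)/def2-SVP would lie 3.8 kcal/mol from the one at ωB97M-V/def2-TZVP.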